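Question: which bonds change between the labelled atoms as this molecule splits into two fragments, and what is attached to each reacting atom? The reactant `COC(=O)c1cccc(-[n:1]2[n:6][c:7](C)[o:3][c:8]2=O)c1` has a benzene ring on N1, a methyl group on C7 and an exocyclic oxygen on C8, and the benzene ring bears a methyl ester group meta to N1. The products, as drawn, are `COC(=O)c1cccc([N-:1][N+:6]#[C:7]C)c1` and `O=[C:8]=[O:3]`. The step drawn here, read from left to right, is a loss of carbon dioxide from a 1,3,4-oxadiazol-2(3H)-one to a nitrile imine.

In the reactant, N1, N6, C7, O3 and C8 make up a five-membered ring, with N1 bonded to N6 and C8, and O3 linking C7 to C8. No hydrogen stands on any of these five ring atoms. Two bonds of the ring break: C7-O3 and N1-C8. The fragment cut out by these two breaks holds C8, O3 and the exocyclic oxygen, and it leaves as carbon dioxide, in which C8 stands between two oxygens. In that fragment, C8-O3 rises to a double bond. The other fragment is an open chain of C7, N6 and N1, with the methyl group at the C7 end and the benzene ring at the N1 end. C7-N6, drawn double in the ring, is drawn triple in this chain. The chain carries a formal positive charge on N6 and a formal negative charge on N1, whereas the reactant is drawn uncharged.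

A barrier is counted from the reactant at its lowest located minimum; no structure was relaxed in a solvent model: each such model acts on the gas-phase geometries as they are; the level is B3LYP-D3(BJ)/def2-SVP throughout, and the kind of energy is electronic. For this step a barrier of 49.5 kcal/mol in a conductor-like polarizable continuum model of acetonitrile stands beside one of 49.6 kcal/mol in the SMD (solvation model based on density) continuum model of acetonitrile, and the shift is +0.1 kcal/mol. Looking at all 111 counted steps of this class, eight of ten shifts lie from +0.2 kcal/mol to +0.8 kcal/mol, around a median of +0.5 kcal/mol; this step, itself counted, lies below that span. With a further step of the class in view, its barrier in the conductor-like model of acetonitrile plus 0.5 kcal/mol stands for the one in the SMD model of acetonitrile, in most cases within 0.3 kcal/mol, the span's greatest distance from the median; the margin tells how well the one model's barrier can stand in for the other's, nothing on either model's accuracy; with 0.3 kcal/mol of margin on 0.5 kcal/mol, eight cases of ten share the sign of the shift, while its size runs from +0.2 kcal/mol to +0.8 kcal/mol. On the present step 49.5 kcal/mol plus 0.5 kcal/mol comes out at 50.0 kcal/mol, and the calculation in the SMD model of acetonitrile has 49.6 kcal/mol; the gap, 0.4 kcal/mol, lies outside the margin; without the 0.5 kcal/mol of the rule the gap is 0.1 kcal/mol, the smaller of the two: here the 0.5 kcal/mol takes the estimate further off.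

How often such an estimate holds was counted on some computed cases of the class; for further cases it may hold less often.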